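I start with what is drawn. The reactant is `C#C[c:3]1[cH:1][n:9][nH]c1`, a five-membered ring with two adjacent nitrogens. C3 is a ring carbon and it bears the ethynyl group. C1 is its ring neighbour. C1 bears H1 and is bonded to the ring nitrogen N9. The product is `[C-]#[N+]N/C=C/C#C`, an open chain.

Now the bonds. C3-H1 forms. C1-H1 breaks. C3-C1 breaks, so the ring opens. C1 stays attached to N9 alone and is drawn as the terminal carbon of an isocyanide. C3 is drawn as an alkene carbon with the former H1 and the ethynyl group on it. The three reacting atoms C1, C3 and H1 make a three-membered ring at the transition state.

What would one expect from the drawings alone? The forecaster reasoned that the step must pay for opening the ring and for moving the hydrogen at once, so it expected a very costly barrier. The forecaster thought that the ethynyl group would do nothing for the cost of the hydrogen shift or the ring cleavage. It reasoned that help from the lone pair on N9 would arrive only once the hydrogen had begun to leave C1. The forecaster therefore expected the hydrogen migration to come first, with C1 pictured as a carbene-like centre. The forecaster held that the transition state would sit at that point and would be late. It expected the carbon-carbon bond to open afterwards, in a separate second phase.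

I need conventions before I look at anything calculated. On energies, barriers are counted from the minimum at the reactant end of the path; unless something else is named they are given in electronic energy, in the gas phase, at B3LYP-D3(BJ)/def2-SVP. On bonding, by bond order is meant the Wiberg bond order in the IAO basis, by charge the IAO charge.

I begin with the top of the path. Where does it lie? The calculation says that the transition state lies at 37% of the stretch of the path in which the bonds change. On its position: the blind forecast that the transition state would be late does not hold: judged by how far the bond changes have come, the transition state is early.

How high is it? The calculation gives a 98.2 kcal/mol barrier in electronic energy above the minimum at the reactant end of the path at B3LYP-D3(BJ)/def2-SVP in the gas phase. A second level on the same geometries gives a 104.6 kcal/mol barrier in electronic energy above the minimum at the reactant end of the path at ωB97M-V/def2-TZVP//B3LYP-D3(BJ)/def2-SVP in the gas phase. On the height: the blind forecast of 78.0 kcal/mol for the barrier in electronic energy above the minimum at the reactant end of the path at B3LYP-D3(BJ)/def2-SVP in the gas phase came out 20.2 kcal/mol too low.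

I move on past the top. I want to see where H1 stands between its two carbons, and what is left of the ring bond. In the calculation, 50% into the stretch of the path in which the bonds change, the electronic energy at B3LYP-D3(BJ)/def2-SVP in the gas phase stands at 86.7 kcal/mol above the minimum at the reactant end of the path; C3-H1 is 1.15 Å long (bond order 0.58), C1-H1 is 1.35 Å long (0.33), C3-C1 is 2.21 Å long (0.36).

Do the three bonds change in separate phases? On the shape of the path: the blind forecast that the path would run in two stages does not hold: along the path the bonds change in one stage. On the sequence: the forecast that C1-H1 would change before C3-C1 along the path stays open: the calculation does not settle it.

What remains is the end of the stretch. I look at the former H1 on C3, at the distance from H1 back to C1, and at the gap where the ring bond was. There, 100% into the stretch of the path in which the bonds change, the electronic energy at B3LYP-D3(BJ)/def2-SVP in the gas phase stands at 66.8 kcal/mol above the minimum at the reactant end of the path; C3-H1 is 1.10 Å long (bond order 0.86), C1-H1 is 1.96 Å long (0.05), C3-C1 is 2.80 Å long (0.08).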